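In `c1ccc([N+:6](=[CH2:2])[O-:5])cc1.O=C[CH:1]=[CH2:4]>>O=C[C@@H:1]1[O:5][N:6](c2ccccc2)[CH2:2][CH2:4]1` the bonds to be made are C2-C4 and O5-C1. Neither exists in the starting molecules, and both stand in the drawn product, `O=C[C@H:1]1[CH2:4][CH2:2][N:6](c2ccccc2)[O:5]1`. Nothing has to break outright. C2-N6 is drawn double in the dipole and drops to a single bond in the product, and C4-C1 is drawn double in the alkene and drops to a single bond as well. The formal charges of the dipole, plus on N6 and minus on O5, are gone from the drawn product. The new ring holds O5, N6, C2, C4 and C1, five atoms in all, and N6 keeps its phenyl ring throughout. The same five atoms make up the ring of reacting atoms at the transition state of every member.

All four members share the dipole `[CH2:2]=[N+:6]([O-:5])c1ccccc1`, in which C2 is a methylene end bound to N6, and N6 carries O5 and the phenyl ring. What varies is the alkene. It is `[CH2:4]=[CH:1]C=O` in the formyl member, `[CH2:4]=[CH:1]OC` in the methoxy member, `[CH2:4]=[CH:1]C(F)(F)F` in the trifluoromethyl member and `[CH2:4]=[CH:1][N+](=O)[O-]` in the nitro member. In each of them the alkene has a methylene end, C4, and a carbon that bears the varied group, C1. C4 takes up C2, and C1 takes up O5. The varied group thus stands directly on one of the reacting atoms: O5-C1 ends at the carbon that holds it, and C2-C4 ends one bond away from that carbon. In the product the group sits on the ring carbon next to O5.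

The four groups can be sorted in two ways as drawn. By the atom joined to C1, the formyl and trifluoromethyl groups are joined through carbon, the methoxy group through oxygen and the nitro group through nitrogen. By what that atom carries, the formyl carbon and the nitro nitrogen each hold a double bond to oxygen, the trifluoromethyl carbon holds three fluorines, and the methoxy oxygen holds a methyl group. The nitro group alone among them carries formal charges of its own.

The drawings leave three questions open. How high is the climb from the separated molecules in each member? Which other quantity changes from member to member along with that height? How far has each new bond come at the transition state?

Energies enter at this point. What follows is electronic energy at ωB97M-V/def2-TZVP on geometries from B3LYP-D3(BJ)/def2-SVP in the gas phase, with each barrier counted from the separated molecules, wherever nothing else is named. The pair that sets the methoxy group, joined through oxygen, beside the formyl group, joined through carbon, comes first: the barrier in electronic energy above the separated molecules at ωB97M-V/def2-TZVP//B3LYP-D3(BJ)/def2-SVP in the gas phase for the methoxy member, 7.4 kcal/mol, is higher than that for the formyl member, 4.8 kcal/mol. The second pair holds the two groups that remain: the barrier in electronic energy above the separated molecules at ωB97M-V/def2-TZVP//B3LYP-D3(BJ)/def2-SVP in the gas phase for the trifluoromethyl member, 6.4 kcal/mol, is higher than that for the nitro member, 3.3 kcal/mol. Across the four, the calculation spans a range of 4.1 kcal/mol between the lowest and the highest value of the barrier in electronic energy above the separated molecules at ωB97M-V/def2-TZVP//B3LYP-D3(BJ)/def2-SVP in the gas phase in the series.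

Take the reaction energy next. In rising order of the reaction energy in electronic energy between the separate, relaxed molecules of the two sides at ωB97M-V/def2-TZVP//B3LYP-D3(BJ)/def2-SVP in the gas phase: the methoxy member, -43.4 kcal/mol; the nitro member, -41.9 kcal/mol; the trifluoromethyl member, -40.8 kcal/mol; the formyl member, -37.3 kcal/mol. Does the reaction energy go along with the barrier here? Among the four members, in three of the five pairs that differ in both, the lower barrier in electronic energy above the separated molecules at ωB97M-V/def2-TZVP//B3LYP-D3(BJ)/def2-SVP in the gas phase goes with the higher reaction energy between the separate, relaxed molecules of the two sides, in the other two with the lower: the two do not go one way together.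

By bond order is meant the Wiberg bond order in the IAO basis, at B3LYP-D3(BJ)/def2-SVP. With that meaning fixed, the two new bonds can be followed one at a time. The transition state is early in all four members.

How far has C2-C4 come in each member? Among the two groups with a double bond to oxygen, C2-C4 has made 42% of its change in bond order at the transition state of the formyl member, and C2-C4 has made 41% of its change in bond order at the transition state of the nitro member. For the two remaining groups, C2-C4 has made 37% of its change in bond order at the transition state of the trifluoromethyl member, and C2-C4 has made 37% of its change in bond order at the transition state of the methoxy member.

O5-C1 is the bond that reaches the carbon bearing the varied group. How far has it come? In rising order of the share of its change in bond order that O5-C1 has made at the transition state: the formyl member, 21%, and the nitro member, 21%, and the methoxy member, 22%, about the same; the trifluoromethyl member, 28%. In the formyl and nitro members the two new bonds can be set against each other. At the transition state of the formyl member, C2-C4 is further along than O5-C1, and at the transition state of the nitro member, O5-C1 is less advanced than C2-C4.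

Both new bonds can also be read as one figure per member. The two forming bonds have made 32% of their change in bond order on average at the transition state of the formyl member, and the two forming bonds have made 31% of their change in bond order on average at the transition state of the nitro member. For the other two groups, the two forming bonds have made 32% of their change in bond order on average at the transition state of the trifluoromethyl member, and the two forming bonds have made 29% of their change in bond order on average at the transition state of the methoxy member.

How evenly do the two bonds change in each member? In rising order of the synchronicity at the transition state: the formyl member, 0.68, and the nitro member, 0.69, about the same; the methoxy member, 0.75; the trifluoromethyl member, 0.86.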